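A cycloaddition of a four-carbon chain onto a ring double bond: that is what the forecaster thought on seeing the two structures. I start where it started and go step by step.

I name the players before anything else. In what follows, partner A is `[CH2:4]=[CH:1]/[CH:5]=[CH:7]/F`, which bears C1, C4, C5 and C7, and partner B is `O=C1[CH:2]=[CH:3]C(=O)C(Br)=C1`, which bears C2 and C3. The whole change, with labels, is `F/[CH:7]=[CH:5]/[CH:1]=[CH2:4].O=C1C=C(Br)C(=O)[CH:3]=[CH:2]1>>O=C1C=C(Br)C(=O)[C@@H:3]2[CH2:4][CH:1]=[CH:5][C@@H:7](F)[C@H:2]12`.

I read off what is drawn. Partner A is an open chain, C4 to C1 to C5 to C7, and C7 bears the fluorine. Partner B is a six-membered ring with two carbonyl groups. It has two ring double bonds. One bears the bromine. The other is C3-C2, and that is the one that reacts. C4-C3 forms. C7-C2 forms. C4-C1 drops to a single bond, and so does C5-C7. C1-C5 rises to a double bond. C3-C2 drops to a single bond. The product has a new six-membered ring fused to the old one. The path I follow is the exo one.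

Now the forecast, made from the structures alone. The forecaster reasoned that the two carbonyl groups should pull down the empty orbital of the ring. It thought the bromine would withdraw further electron density. The fluorine was thought to take a little from the chain by induction and to give some back by donation. The chain would therefore remain a workable partner, in the forecaster's view. The forecaster concluded that the reaction should be easy in absolute terms, and that the barrier should stay in an ordinary range for a pairing of this kind.

On geometry, the forecaster argued that the unsymmetrical chain should give two unequal new bonds. It pictured C7 as the more encumbered and more polarised end. It judged the methylene end C4 to be the more nucleophilic one. C4-C3 was therefore expected to be the tighter contact, and C7-C2 was expected to be the longer one. Both contacts should still be long at the saddle point, the forecaster reasoned, and the saddle point should therefore come early.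

That is the forecast. I turn to the calculation and take geometry before energy.

I begin at the methylene end. The optimised saddle point has a C4-C3 distance of 2.21 Å at the transition state. The forecast of 2.15 Å for C4-C3 was 0.06 Å too short, which counts as a hit.

Next I go to the fluorinated end. There I find a C7-C2 distance of 2.29 Å. On this second contact, the forecast of 2.30 Å for C7-C2 was 0.01 Å too long, which counts as a hit. Side by side, C7-C2 at the transition state, 2.29 Å, is longer than C4-C3, 2.21 Å.

How far along are the new bonds in bond order? I fix the meaning of the terms: the bond orders are of Wiberg's kind, in the IAO basis and the charges are IAO charges, at B3LYP-D3(BJ)/def2-SVP. With that settled, C4-C3 stands at 37% of its change in bond order at the transition state, and C7-C2 stands at 32% of its change in bond order. By the calculation's own measure, at the transition state, C4-C3 and C7-C2 are about equally far along. Across the pair, the two forming bonds have made 34% of their change in bond order on average at the transition state. As for where the saddle point lies on the path, the blind forecast that the transition state would be early holds: the transition state is early.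

Does any charge move between the two molecules? In the computed structure, partner A has given up 0.18 e of charge at the transition state.

Energy is what remains. I set the convention down once: barriers are counted from the separated molecules; unless something else is named they are given in electronic energy, in the gas phase, at PBE0-D3(BJ)/def2-SVP//B3LYP-D3(BJ)/def2-SVP. What does it cost to bend each molecule into shape? Here the electronic distortion energy of partner A at B3LYP-D3(BJ)/def2-SVP in the gas phase, 20.0 kcal/mol, is larger than that of partner B, 9.3 kcal/mol. Against that cost stands an electronic interaction energy of -19.5 kcal/mol between the two distorted partners at the transition state at B3LYP-D3(BJ)/def2-SVP in the gas phase. One value for the climb is a 9.9 kcal/mol barrier in electronic energy above the separated molecules at B3LYP-D3(BJ)/def2-SVP in the gas phase. Beside it I set a 7.9 kcal/mol barrier in electronic energy above the separated molecules at PBE0-D3(BJ)/def2-SVP//B3LYP-D3(BJ)/def2-SVP in the gas phase. The blind forecast of 14.0 kcal/mol for the barrier in electronic energy above the separated molecules at PBE0-D3(BJ)/def2-SVP//B3LYP-D3(BJ)/def2-SVP in the gas phase was 6.1 kcal/mol too high.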